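`ClC=[C:7]=[O:1].CO[CH:9]=[C:4]=O`

The bonds to make are C9-C7 and C4-O1, in `ClC=[C:7]=[O:1].CO[CH:9]=[C:4]=O>>CO[C@@H:9]1/[C:7](=C/Cl)[O:1][C:4]1=O`. The step drawn here, read from left to right, is a [2+2] cycloaddition of two ketenes to a 4-alkylidene beta-lactone (the diketene type). On the left stand two ketenes: chloroketene `[O:1]=[C:7]=CCl`, with C7 doubly bonded to O1 and to the carbon bearing chlorine, and methoxyketene `CO[CH:9]=[C:4]=O`, with C4 doubly bonded to its oxygen and to C9. On the right stands one molecule, `CO[C@H:9]1[C:4](=O)[O:1]/[C:7]1=C\Cl`, with a four-membered ring of three carbons and one oxygen. No bond breaks outright: C9-C4 drops to a single bond, and C7-O1 drops to a single bond. C9 carries the methoxy group and one hydrogen, and in the product it is a stereocentre. C7 carries an exocyclic double bond to the chlorine-bearing carbon, which also has one hydrogen. C4 is the lactone carbonyl carbon. The comparison is of electronic energies in the gas phase; one set of geometries, optimised at B3LYP-D3(BJ)/def2-SVP, serves both levels; a reaction energy is the difference between the separate, relaxed molecules of the two sides. For this step the calculation gives a reaction energy of -42.1 kcal/mol at M06-2X/def2-TZVP and of -43.1 kcal/mol at ωB97M-V/def2-TZVP: a shift of -1.0 kcal/mol. Within the class, over 134 counted steps, the same change of level shifts the reaction energy by -1.9 kcal/mol in the median, by -2.5 kcal/mol to -1.3 kcal/mol in eight of ten; this step is not among those counted; it lies over that span. For a further step in this class, the class's rule gives its reaction energy at ωB97M-V/def2-TZVP as the one at M06-2X/def2-TZVP less 1.9 kcal/mol, usually to within 0.6 kcal/mol, that span's farthest reach from its median; the margin is on the shift between the two levels alone, not on how accurate either level is. On this step: -42.1 kcal/mol less 1.9 kcal/mol gives -44.0 kcal/mol; at ωB97M-V/def2-TZVP the calculation gives -43.1 kcal/mol; 0.9 kcal/mol apart, outside the margin.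

How often such an estimate holds was counted on some computed cases of the class; for further cases it may hold less often.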